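How high is the barrier of this step, when I keep meeting several different numbers for it?

Take the bonds first, in `COC(=O)[C:1]#[N+:8][O-:3].C/[CH:9]=[N:7]/C>>COC(=O)[C:1]1=[N:8][O:3][C@@H:9](C)[N:7]1C`: C1-N7 forms and O3-C9 forms, and no bond is drawn as broken. N7-C9 drops to a single bond. C1-N8 is drawn triple on the left and double on the right. C1 keeps its ester group, while N7 and C9 each keep their methyl group. The new bonds join C1, N8, O3, C9 and N7 into a ring of five atoms, and the formal charges on N8 and O3 are gone from the product. As drawn, from left to right, this step is a 1,3-dipolar cycloaddition of a nitrile oxide to an imine.

Now to your question. One saddle point lies between these two ends, so what is open is the way we count its height. Which kind of energy do we quote? From which starting point do we count? We can begin with the plainest choice. Here the level is ωB97M-V/def2-TZVP//B3LYP-D3(BJ)/def2-SVP in the gas phase, energies are told in electronic energy and a barrier is measured from the separated molecules, save where something else is named. On that footing the calculation finds a barrier of 9.1 kcal/mol above the separated molecules, in electronic energy at ωB97M-V/def2-TZVP//B3LYP-D3(BJ)/def2-SVP in the gas phase.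

Let us add one term at a time. Zero-point energy is the vibrational energy that a molecule keeps even in its lowest vibrational state. With that term included, the saddle point has a barrier of 9.7 kcal/mol above the separated molecules, in electronic energy with zero-point energy at ωB97M-V/def2-TZVP//B3LYP-D3(BJ)/def2-SVP in the gas phase. Next comes enthalpy, with a barrier of 9.5 kcal/mol above the separated molecules, in enthalpy at ωB97M-V/def2-TZVP//B3LYP-D3(BJ)/def2-SVP in the gas phase. The step to free energy brings a barrier of 21.6 kcal/mol above the separated molecules, in free energy (harmonic, 1 atm) at ωB97M-V/def2-TZVP//B3LYP-D3(BJ)/def2-SVP in the gas phase. Treating the low modes after Grimme gives a barrier of 22.4 kcal/mol above the separated molecules, in free energy (low modes after Grimme, 1 atm) at ωB97M-V/def2-TZVP//B3LYP-D3(BJ)/def2-SVP in the gas phase.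

The standard state is the next setting to change. For the harmonic free energy, the computed value is a barrier of 19.7 kcal/mol above the separated molecules, in free energy (harmonic, 1 M) at ωB97M-V/def2-TZVP//B3LYP-D3(BJ)/def2-SVP in the gas phase. With the low modes after Grimme, the same change gives a barrier of 20.5 kcal/mol above the separated molecules, in free energy (low modes after Grimme, 1 M) at ωB97M-V/def2-TZVP//B3LYP-D3(BJ)/def2-SVP in the gas phase.

So far every count has started from the separated molecules. The two partners also form a complex, and that minimum at the reactant end of the path is a starting point of its own. Counted from there, the saddle point has a barrier of 16.0 kcal/mol above the complex of the two partners, in electronic energy at ωB97M-V/def2-TZVP//B3LYP-D3(BJ)/def2-SVP in the gas phase. The free-energy count from that zero is a barrier of 17.0 kcal/mol above the complex of the two partners, in free energy (harmonic, 1 atm) at ωB97M-V/def2-TZVP//B3LYP-D3(BJ)/def2-SVP in the gas phase.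

How far apart do the two zeros lie at the level of the geometries? Counted from the complex of the two partners the barrier in electronic energy at B3LYP-D3(BJ)/def2-SVP in the gas phase is 9.3 kcal/mol higher than counted from the separated molecules. One caution: in a basis of this size each partner borrows the other's basis functions once the two are close, which lowers the complex and the transition state by a few kcal/mol against the separated molecules (basis-set superposition).

Where does the step lead? The path has a reaction energy of -38.8 kcal/mol between the minima at the two ends of the path, in electronic energy at ωB97M-V/def2-TZVP//B3LYP-D3(BJ)/def2-SVP in the gas phase. The geometry level has a reaction energy of -31.0 kcal/mol between the minima at the two ends of the path, in electronic energy at B3LYP-D3(BJ)/def2-SVP in the gas phase.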